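The first thought comes from one look at the drawn step: `C1CCN2[C@H](N([C:7](=[O:6])[O:1][C:9]([CH3:5])(C)C)C(=S)N2C1)Cc1ccccc1>>[C:9](C)(=[CH2:5])C.c1cccc(c1)C[C@H]1N([C:7](=[O:1])[OH:6])C(N2CCCCN12)=S`. In kind, the step is a loss of isobutene from a tert-butyl carbamate.

The forecaster thought of one cyclic move, with the carbonyl oxygen O6 reaching back for H5 on C5 while C9-O1 breaks. It pictured a strongly polarised transition state in the gas phase, with no separate ions.

What do the drawings themselves fix? In the reactant, C9 carries two methyl groups, the methyl carbon C5 and O1, and O1 is joined to the carbonyl carbon C7. The nitrogen on C7 belongs to a ring and is bonded to the thiocarbonyl carbon. In the product, the former H5 sits on O6. O6-H5 forms, while C9-O1 and C5-H5 break. C7-O6 drops to a single bond, O1-C7 becomes a double bond, and C9-C5 turns into a double bond.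

Which bond should give way furthest? The forecaster reasoned that the tertiary centre C9 would stabilise positive charge well. It expected the cleavage of C9-O1 to run well ahead of the proton transfer, with that bond strongly stretched. The hydrogen should be in flight and closer to carbon than to oxygen. The basic carbonyl oxygen should pull it only once substantial charge has built up. The forecaster expected C5-H5 to be moderately lengthened.

How high should the barrier be? The forecaster reasoned that the ring nitrogen would share its lone pair with the thiocarbonyl group. That should make the departing carboxylate-like fragment a better leaving group, and it should also make O6 less basic. The forecaster judged the first effect to matter more. It concluded that the barrier should lie below that of simple tert-butyl esters and carbamates in the gas phase. It also expected some help from the free energy correction.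

The source of the structures and energies is a neural network potential named OrbMol v2. The potential imitates ωB97M-V/def2-TZVPD. A small network trained on related steps at the potential's target DFT level corrected the electronic energies. The scale is gas-phase free energy (low modes after Grimme, 1 atm and 298 K), from the minimum on the reactant side.

The step comes out with a barrier of 35.3 kcal/mol. The blind forecast of 34.0 kcal/mol for the barrier lay 1.3 kcal/mol too low. The drawn step as a whole comes with a reaction energy of 10.4 kcal/mol between the minima at either end, where the products stay together as one complex. A single starting conformer underlies the barrier.

What of the bonds? GFN2-xTB provided the Wiberg bond orders. Around C7 the computation shows C7-O6 with a bond order of 1.33 in the transition state and O1-C7 with a bond order of 1.52, beside C9-C5 with a bond order of 1.38.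

Now H5 itself. Its bond to oxygen appears as O6-H5 with a bond order of 0.29, and the computed geometries set O6-H5 measuring 1.39 Å in the transition structure beside an O6-H5 length of 0.98 Å at the product end of the path.

Its bond to carbon appears as C5-H5 with a bond order of 0.53 at the transition state. In length, the optimised structures have C5-H5 of length 1.09 Å at the path's start and C5-H5 measuring 1.26 Å at the saddle. The guess of 1.28 Å for C5-H5 lay 0.02 Å too long.

One bond remains, the one that joins the tertiary carbon to oxygen. It appears as C9-O1 with a bond order of 0.16. The optimised structures have a C9-O1 length of 1.47 Å at the start of the path and C9-O1 measuring 2.23 Å in the transition state. The guess of 2.35 Å for C9-O1 came out 0.12 Å too long. Thermal terms were taken from the uncorrected potential.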